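Question: how high is the barrier for the addition of ethene `[CH2:7]=[CH2:1]` to the furan `CS[c:2]1[cH:6][cH:9][cH:4]o1`, and what do the other levels of theory give for it on the same set of structures?

Answer. Two bonds have to be made: C2-C7 forms and C4-C1 forms. None is broken outright. In the drawn structures C2-C6 drops to a single bond, C9-C4 drops to a single bond, C7-C1 drops to a single bond, and C6-C9 rises to a double bond. C2 is the ring carbon that carries the methylthio group, and C4 is the carbon on the other side of the ring oxygen. With labels the step is `CS[c:2]1o[cH:4][cH:9][cH:6]1.[CH2:7]=[CH2:1]>>CS[C@:2]12O[C@H:4]([CH:9]=[CH:6]1)[CH2:1][CH2:7]2`, and the product `CS[C@:2]12[CH:6]=[CH:9][C@H:4]([CH2:1][CH2:7]1)O2` keeps the oxygen as a bridge between C2 and C4. At the saddle point the reacting atoms C2, C6, C9, C4, C1 and C7 form a ring of six atoms.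

Every structure, the saddle point and the minima on both sides, was optimised at B3LYP-D3(BJ)/def2-SVP; each other level is a single point on these structures. As a convention, what follows is electronic energy at B3LYP-D3(BJ)/def2-SVP in the gas phase wherever nothing else is named, with each barrier counted from the separated molecules.

How high is the barrier at the level of the geometry, and what does the step give back? The optimised structures yield a barrier in electronic energy above the separated molecules at B3LYP-D3(BJ)/def2-SVP in the gas phase that comes to 19.6 kcal/mol. Beside it stands a -12.9 kcal/mol reaction energy in electronic energy between the separate, relaxed molecules of the two sides at B3LYP-D3(BJ)/def2-SVP in the gas phase.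

What does a change of level with the basis set kept do? Set against B3LYP-D3(BJ)/def2-SVP, PBE0-D3(BJ)/def2-SVP//B3LYP-D3(BJ)/def2-SVP lowers the barrier, counted from the separated molecules, by 3.6 kcal/mol, both in electronic energy in the gas phase. The reaction energy there is a -22.0 kcal/mol reaction energy in electronic energy between the separate, relaxed molecules of the two sides at PBE0-D3(BJ)/def2-SVP//B3LYP-D3(BJ)/def2-SVP in the gas phase.

Next come three levels that share one functional, taken basis set by basis set. The first single point has a barrier in electronic energy above the separated molecules at M06-2X/6-31G(d)//B3LYP-D3(BJ)/def2-SVP in the gas phase that comes to 19.6 kcal/mol. Set against B3LYP-D3(BJ)/def2-SVP, M06-2X/6-31G(d)//B3LYP-D3(BJ)/def2-SVP moves the barrier, counted from the separated molecules, by 0.0 kcal/mol, which counts as about the same, both in electronic energy in the gas phase. The second has a barrier in electronic energy above the separated molecules at M06-2X/6-311+G(d,p)//B3LYP-D3(BJ)/def2-SVP in the gas phase that comes to 20.9 kcal/mol, and set against B3LYP-D3(BJ)/def2-SVP, M06-2X/6-311+G(d,p)//B3LYP-D3(BJ)/def2-SVP raises the barrier, counted from the separated molecules, by 1.3 kcal/mol, both in electronic energy in the gas phase. The third has a barrier in electronic energy above the separated molecules at M06-2X/def2-TZVP//B3LYP-D3(BJ)/def2-SVP in the gas phase that comes to 23.0 kcal/mol, and set against B3LYP-D3(BJ)/def2-SVP, M06-2X/def2-TZVP//B3LYP-D3(BJ)/def2-SVP raises the barrier, counted from the separated molecules, by 3.4 kcal/mol, both in electronic energy in the gas phase. For the reaction energy this third level has a -13.7 kcal/mol reaction energy in electronic energy between the separate, relaxed molecules of the two sides at M06-2X/def2-TZVP//B3LYP-D3(BJ)/def2-SVP in the gas phase.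

One level remains. Set against B3LYP-D3(BJ)/def2-SVP, ωB97X-D/6-311+G(d,p)//B3LYP-D3(BJ)/def2-SVP raises the barrier, counted from the separated molecules, by 4.1 kcal/mol, both in electronic energy in the gas phase.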